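Note to self, start from the drawing: `COC(=O)C[C:3]#[N+:9][S-:6].c1coc([C:4]#[CH:8])c1>>COC(=O)C[c:3]1[n:9][s:6][cH:8][c:4]1-c1ccco1`. C3 carries a methylene arm, and that methylene is bonded to the carbonyl carbon of a methyl ester, so the ester group stands one carbon away from the reacting atom. C3 is triple-bonded to N9, N9 carries a formal positive charge, and S6, bonded to N9, carries a formal negative charge. The partner `COC(=O)C[C:3]#[N+:9][S-:6]` is a nitrile sulfide, a chain of three atoms with C3 and S6 as its ends. The other partner, `[CH:8]#[C:4]c1ccco1`, is a terminal alkyne. C4 bears the furan ring, joined through the ring carbon next to the ring oxygen, and C8 bears one hydrogen.

Now the connections. The labels pair C3 with C4 and S6 with C8. So each end of the chain takes one alkyne carbon, and N9 stays bonded to its two neighbours and takes no new partner. Two bonds form, C3-C4 and S6-C8. C3-N9 and C4-C8 are triple bonds on the left of the arrow and ring bonds on the right. The product `COC(=O)C[c:3]1[n:9][s:6][cH:8][c:4]1-c1ccco1` is a five-membered ring of three carbons, one nitrogen and one sulfur, an isothiazole, with three atoms from one partner and two from the other. Going round that ring gives C3, N9, S6, C8, C4 and back to C3. The ester arm stays on C3 and the furan ring stays on C4, so the two groups end up on neighbouring ring carbons. C8 keeps its hydrogen and now has S6 as a neighbour. No atom leaves and no hydrogen moves: everything in the two partners is in the product. The furan ring and the ester group appear unchanged on both sides of the arrow.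

Each number in a solvent rests on single points at the gas-phase geometries, in electronic energy at B3LYP-D3(BJ)/def2-SVP, and is set against the gas phase; the barrier is counted from the complex of the two partners; up to 0.5 kcal/mol counts as about the same. The calculation gives this step a barrier of 14.3 kcal/mol in the gas phase. Acetonitrile raises the barrier by 1.2 kcal/mol in the conductor-like model and raises it by 1.2 kcal/mol in SMD. Toluene raises the barrier by 0.6 kcal/mol in the conductor-like model and raises it by 0.9 kcal/mol in SMD. Acetonitrile leaves the barrier 0.6 kcal/mol above where toluene leaves it, both in the conductor-like model. By charge is meant the IAO charge. The labelled atoms are C3, N9 and S6 of the chain and C4 and C8 of the alkyne; C3-C4 and S6-C8 are the new bonds, and C3-N9 and C4-C8 go from triple bonds as drawn to ring bonds. The labelled atoms bear about as much charge, whatever its sign, at the transition state as at the reactant end of the path. In every 100 steps computed alike whose labelled atoms bear about as much charge, signs aside, at the transition state, acetonitrile in the conductor-like model lowers the barrier in 48, raises it in 17 and leaves it about the same in 35: this step belongs to the 17 with the higher barrier; in SMD acetonitrile raises this step's barrier.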